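`O=c1o[cH:2][cH:4][cH:5][c:6]1F.O=[N+]([O-])c1ccc([C:1]#[CH:9])cc1`

Start with what has to be made: two new bonds, C6-C1 and C2-C9. Nothing has to be broken outright, yet other bonds change their character on the way, and you can read those off the drawing. Here is the reaction as drawn: `O=c1o[cH:2][cH:4][cH:5][c:6]1F.O=[N+]([O-])c1ccc([C:1]#[CH:9])cc1>>O=C1O[C@@H:2]2[CH:4]=[CH:5][C@@:6]1(F)[C:1](c1ccc([N+](=O)[O-])cc1)=[CH:9]2`

Take the ring partner on its own, `O=c1o[cH:2][cH:4][cH:5][c:6]1F`. Count the ring with me: five carbons and one oxygen, six atoms. The carbonyl carbon sits between the ring oxygen and C6, and C6 carries the fluorine. C2 is the ring carbon bonded to the ring oxygen, and from C2 you walk through C4 and C5 to reach C6. The other partner is `[CH:9]#[C:1]c1ccc([N+](=O)[O-])cc1`. Its C1 is the alkyne carbon that bears the benzene ring, with the nitro group para to it, and C9 is the end carbon with its hydrogen. As drawn, from left to right, this step is a Diels-Alder reaction of a 2-pyrone with an alkyne.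

Now read the product. C2 and C6 are bridgeheads, linked by three bridges of two atoms each: the ring oxygen with the carbonyl carbon, C4 with C5, and C9 with C1. Written as bonds, C4-C2 and C6-C5 drop to single bonds, C5-C4 rises to a double bond, and C1-C9 drops from a triple to a double bond.

Two matters are open for you at this stage: the place of the transition state on the path, and the order in which the two new bonds change. For all that comes next, the level is B3LYP-D3(BJ)/def2-SVP in the gas phase and the energies are given in electronic energy, unless something else is named; a barrier is counted from the complex of the two partners. The charges are IAO charges and the bond orders are of Wiberg's kind, in the IAO basis.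

Keep your eye on C2 and C9, and on C6 and C1. At 25% of the stretch of the path in which the bonds change the electronic energy at B3LYP-D3(BJ)/def2-SVP in the gas phase is 21.4 kcal/mol above the complex of the two partners, with C6-C1 at 2.65 Å (bond order 0.13), C2-C9 at 2.06 Å (0.36).

Where does the transition state lie? The transition state lies at 30% of the stretch of the path in which the bonds change.

How high does that saddle point stand? In the calculation it carries a 22.1 kcal/mol barrier in electronic energy above the complex of the two partners at B3LYP-D3(BJ)/def2-SVP in the gas phase. Right beside it stands a 26.7 kcal/mol barrier in electronic energy above the complex of the two partners at ωB97M-V/def2-TZVP//B3LYP-D3(BJ)/def2-SVP in the gas phase.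

Which of the two new bonds has come further there? C2-C9 is further along than C6-C1 at the transition state. And how far have the two come by then? The two forming bonds have made 32% of their change in bond order at the transition state, on average: by that measure (under 40% early, over 60% late) it is early; where it lies on the way, in per cent of the stretch, is another measure.

Do C6-C1 and C2-C9 change together or one after the other? Along the path C2-C9 changes before C6-C1. At what point is each of them at its midpoint? C2-C9 is half changed at 32% of the stretch of the path in which the bonds change, and C6-C1 is half changed at 64% of that stretch. The path has a single stage.

Turn now to C6 and C1 again. At 96% of the stretch of the path in which the bonds change the electronic energy at B3LYP-D3(BJ)/def2-SVP in the gas phase is 13.2 kcal/mol below the complex of the two partners, with C6-C1 at 1.66 Å (bond order 0.84), C2-C9 at 1.53 Å (0.98). The point at 96% of that stretch is not the path's end: its energy stands 15.8 kcal/mol above the minimum at the product end of the path. The calculation gives a -29.0 kcal/mol reaction energy in electronic energy between the minima at the two ends of the path at B3LYP-D3(BJ)/def2-SVP in the gas phase.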